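What barrier and what transition state belong to the step `c1cc(c([CH:7]=[O:10])cc1)OCc1cc2c(cc1)no[n+]2[O-].C1C[CH:1]=[C:9](CC1)[N:6]1[C@H]([C:2](=O)[OH:3])CCC1>>c1c2no[n+](c2cc(c1)COc1ccccc1[C@H:7]([OH:10])[C@H:1]1/[C:9](=[N+:6]2/[C@@H](CCC2)[C:2]([O-:3])=O)CCCC1)[O-]`? What happens here is an addition of a proline enamine to an aldehyde.

On seeing the structures, the forecaster pictured a compact cyclic arrangement in which the acid on the proline ring would both hold and activate the carbonyl. It thought that this arrangement would spare O10 a full build-up of charge. The forecaster reasoned that N6 should push electron density through C9 into C1 and that O3 should become a carboxylate. The forecaster argued that this charge separation would be costly, so it concluded that the proton should move in step with the carbon attack. The forecaster expected that the ortho ether oxygen would make the aldehyde slightly less electrophilic than a simple aldehyde. Conjugation with the ring was thought to be partly lost on attack; the forecaster reasoned that both effects should add to the barrier. The forecaster assumed that the remote oxadiazole oxide unit would have little direct electronic influence, though its contacts might raise the barrier slightly. It judged that the tightening of the cyclic arrangement would add a small penalty. The forecaster inferred one figure for the barrier from these points. For the forming carbon-carbon bond it expected a contact that should be fairly advanced but long. The forecaster reasoned that O10 should gain basicity as the carbon attack proceeded, so that the proton should sit near the centre and lean toward O10.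

OrbMol v2 (a neural network potential) produced both geometries and energies. The zero is the partners' complex, in gas-phase free energy (Grimme's treatment of low modes, at 298 K and 1 atm), except where stated.

For this step the computation returns a barrier of 10.3 kcal/mol. The blind guess of 13.0 kcal/mol for the barrier proved 2.7 kcal/mol too high. The energy balance of the step comes to a reaction energy of -2.7 kcal/mol from start to end of the path. The barrier is that of a single initial conformer.

Now the structures. In the reactants C7 is the aldehyde carbon of the substrate, C9 and C1 are the two carbons of the enamine double bond, and H3 sits on O3 of the acid. In the product C7 carries the hydroxyl oxygen O10 and O3 belongs to a carboxylate. As drawn, C7-C1 and O10-H3 form and H3-O3 breaks, while C9-C1 and O10-C7 drop to single bonds and N6-C9 becomes double.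

The carbon-carbon bond comes next. The optimised saddle point shows a C7-C1 length of 1.99 Å in the transition structure. The guess of 2.00 Å for C7-C1 lay 0.01 Å too long. The product has C7-C1 at 1.57 Å at the path's end.

Wiberg bond orders stem from GFN2-xTB. Around the new bond, the saddle point carries a C7-C1 bond order of 0.42 in the transition state and a C9-C1 bond order of 1.33. On the nitrogen side stands an N6-C9 bond order of 1.37. The two carbon-oxygen bonds show an O10-C7 bond order of 1.42 and an O3-C2 bond order of 1.24. At the proton, the same structure has an H3-O3 bond order of 0.65 and an O10-H3 bond order of 0.18.

The lengths around the proton remain. The reactant has H3-O3 measuring 0.98 Å in the path's first minimum. The saddle point has H3-O3 measuring 1.05 Å at the transition state. The product has an O10-H3 separation of 0.99 Å in the path's last minimum. At the transition state the calculation places O10-H3 measuring 1.46 Å in the transition state. The forecast of 1.25 Å for O10-H3 lay 0.21 Å too short. The potential imitates ωB97M-V/def2-TZVPD. To match DFT on similar steps, the energy of the saddle point was lowered by three tenths of a kcal/mol.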